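What bonds change when `CN[CH2:1][C:3]#[N:7]` becomes `CN[CH2:1][N+:7]#[C-:3]`, and what barrier does this step carry in two kinds of calculation? The reactant is methylaminoacetonitrile, and its reacting atoms sit at one end of the chain. The methylene carbon C1 bears two hydrogens, the nitrogen of the methylamino group and the cyano group, which is attached through its carbon C3. Within the cyano group, C3 and N7 are joined by a triple bond, and N7 is the terminal atom of the molecule. All three reacting atoms lie in this one molecule. A carbon-nitrogen bond forms and a carbon-carbon bond breaks: this pattern the step shares with the other members of its class, steps that start from one molecule, all from two public data sets, all recomputed alike. Membership goes by the changing bonds and by which of them share an atom, not by what else the molecule bears; the largest member has 10 non-hydrogen atoms. Both changing bonds end at C1, and its partners in them are C3 and N7, which are themselves bonded to each other. C1-C3 breaks and the new bond C1-N7 forms, and the two-atom unit is then attached to the methylene carbon through its other end. The product is the isocyanide: C1 now bears N7, which carries a formal positive charge, and C3 is the terminal atom, with a formal negative charge. Both barriers are electronic energies in the gas phase, counted from the minimum at the reactant end of the path, on geometries from B3LYP-D3(BJ)/def2-SVP. -2.1 kcal/mol: by so much this step's barrier moves from B3LYP-D3(BJ)/def2-SVP, 47.6 kcal/mol, to ωB97M-V/def2-TZVP, 45.5 kcal/mol. Of its class 297 steps are computed alike: for them that move has a median of -1.9 kcal/mol, and eight of ten lie between -5.2 kcal/mol and +5.7 kcal/mol: this step lies inside that span. A median move of -1.9 kcal/mol is less than the scatter around it: the allowance counts for more than the median; for a next step computed alike expect the barrier at ωB97M-V/def2-TZVP within 7.6 kcal/mol of its barrier at B3LYP-D3(BJ)/def2-SVP plus the class's median: it held in eight of ten or more of these steps. This step's own barriers, 47.6 kcal/mol at B3LYP-D3(BJ)/def2-SVP and 45.5 kcal/mol at ωB97M-V/def2-TZVP, differ by 2.1 kcal/mol; once the median is added the distance is 0.2 kcal/mol (the sum: 45.7 kcal/mol): within the allowance. This step is itself among the 297 steps counted.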